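Take the step as drawn, `CC(NC(c1c(C(N/N=C/[c:3]2occ[cH:7]2)=O)cc(Cl)cc1)=O)C.[CH3:1]>>[C@@H:7]1([CH3:1])C=CO[C:3]1/C=N/NC(c1c(ccc(Cl)c1)C(=O)NC(C)C)=O`: one bond has to be made, C7-C1, and none has to break. You also see that the ring bond C3-C7 becomes single. In kind, the step is an addition of a small carbon radical to a carbon of a five-membered aromatic ring.

What sits on the reacting atoms? C1 is the carbon of the methyl radical, with three hydrogens on it. C7 is a ring carbon with one hydrogen; in the product it bears that hydrogen and the new methyl group. Its neighbour C3 bears the ring oxygen and the chain carbon, which is double-bonded to nitrogen, and in the product C3 carries the unpaired electron.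

That leaves two questions for you. How close does C1 stand to C7 at the transition state? And how far has C3-C7 changed there? Begin with the ring bond: the computation shows C3-C7 at 1.36 Å in the path's first minimum. The saddle point shows C7-C1 at 2.28 Å at the saddle point, beside a C3-C7 distance of 1.38 Å in the transition state. And in the product? There you find a C7-C1 length of 1.54 Å at the end of the path and C3-C7 at 1.50 Å in the path's last minimum.

Now for the energy: the zero is the separate molecules, with gas-phase electronic energy. Behind energies and coordinates stands OrbMol v2, a neural network potential.

How large is the barrier? In the calculation, the methyl radical and the substrate meet a 6.5 kcal/mol barrier. And where does the step come out? The computed balance of the step is a reaction energy of -29.2 kcal/mol between the isolated, relaxed molecules of the two sides. The barrier belongs to one initial conformer. The potential aims to copy ωB97M-V/def2-TZVPD. To agree with DFT on steps of this kind, the energy of the separated reactants was raised by four tenths of a kcal/mol.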